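`O=C(N[C@H]1[C@@H]([CH2:7][N:1]([C:6]([N:2]([CH3:5])C)=[O:3])[CH2:4]C1)NC(c1nc2c(CN(C)CC2)s1)=O)c1cc2cc(ccc2[nH]1)Cl`

The atoms next to the moving part are these: the carbonyl carbon C6 carries the oxygen O3 and the dimethylamino nitrogen N2, and the ring nitrogen N1 carries the methylenes C4 and C7 of a piperidine ring. C7 leads to a ring carbon bearing an amide, and the adjacent ring carbon bears a second amide. One amide runs to a chlorinated indole, the other to a thiazole fused to an N-methylated ring.

`O=C(N[C@H]1[C@@H]([CH2:7][N:1]([C:6]([N:2]([CH3:5])C)=[O:3])[CH2:4]C1)NC(c1nc2c(CN(C)CC2)s1)=O)c1cc2cc(ccc2[nH]1)Cl`

The moving part is C6-N1, the bond that joins the piperidine ring to the carbonyl. No bond forms or breaks: this is a rotation around the carbon-nitrogen bond of a urea. This answer gives a forecast first and the calculation second. The origin of both geometries and energies is OrbMol v2, which is a neural network potential.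

Working from the kind of step, the drawing and a short note on the start, with no number in sight, the forecaster reasoned that N1 shared its donation into the carbonyl with N2, that each nitrogen gave less than an amide nitrogen would, and that the barrier should sit well below an amide's. The forecaster noted that the urea was fully substituted, with the dimethylamino group crowding C4 and C7, and judged that the start was already twisted and somewhat pyramidal at both nitrogens, which lowered the barrier further. At the saddle the forecaster pictured N1 fully pyramidal, its lone pair roughly perpendicular to the carbonyl's pi system, while N2 flattened, donated more strongly and tightened its bond to C6, recovering part of the lost resonance. The forecaster also thought the clash with the dimethylamino methyls eased as the ring swung out of plane. The two end states seemed to the forecaster to differ only through the distant ring substituents, and a small extra allowance was added for amide hydrogens near C7 reaching O3. For the axis, the forecaster looked for a stretch from a conjugated minimum toward a single bond to a pyramidal nitrogen.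

The measure is gas-phase electronic energy, from the first minimum. The rotation crosses a barrier of 6.6 kcal/mol. The path was traced from one initial conformer. For the barrier the guess came to 9.0 kcal/mol, 2.4 kcal/mol too high. End minus start is 0.4 kcal/mol, too little to call one the lower. OrbMol v2 imitates ωB97M-V/def2-TZVPD.

Turn now to the geometry. C6-N1 is 1.40 Å in the first minimum, 1.44 Å in the transition state and 1.40 Å in the second minimum. The guess for the axis at the transition state, 1.45 Å, was 0.01 Å too long. At the saddle point the sum of the three bond angles at N1 comes to about 335°; it is 346° in the first minimum and 347° in the second minimum.

The second nitrogen comes next. C6-N2 turns as well on the way. C6-N2 moves from 1.38 Å through 1.35 Å in the transition structure to 1.38 Å. The departure from flat about C6-N2 is about 35° in the first minimum, about 0° in the transition state and about 40° in the second minimum.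

The ring methylenes complete the picture. In the first minimum C4 stands on the side of O3, and in the second minimum C7 does. The dihedral angle O3-C6-N1-C7 passes from about 130° in the first minimum to 64° in the transition state and to about 5° in the second minimum. The dihedral angle O3-C6-N1-C4 goes from about -5° in the first minimum to -64° in the transition structure and to about -135° in the second minimum. At the transition state C4 and C7 straddle the carbonyl plane and lean toward O3. Just one of the two ways over the top was calculated.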